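`CO[C:3]([O:8][CH2:1][C:7](OC(F)(F)F)=[CH2:4])=[CH2:2]`

Let us draw the ring in which the bonds change: C2, C3, O8, C1, C7, C4, and back to C2. At the saddle point these reacting atoms form a ring of six atoms, in a chair shape. We start from `CO[C:3]([O:8][CH2:1][C:7](OC(F)(F)F)=[CH2:4])=[CH2:2]`. C3 carries a methoxy group and the terminal methylene C2, and it is joined through O8 to the methylene C1. C1 hangs on C7, which carries the trifluoromethoxy group and the other terminal methylene, C4.

Now we push the bonds around. C2-C4 forms, and O8-C1 breaks. C3-O8 rises to a double bond, and C2-C3 drops to a single bond. On the other side, C1-C7 rises to a double bond and C7-C4 drops to a single bond. What we get is `CO[C:3](=[O:8])[CH2:2][CH2:4][C:7](OC(F)(F)F)=[CH2:1]`: a methyl ester at C3, two methylene groups, C2 and C4, in a chain, and C7 still bearing its trifluoromethoxy group, now with C1 as the terminal methylene.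

So much for the drawing. How high is the saddle point above the reactant? And how does that number differ when other levels are put on the same optimised structures? Before any energy goes on the board, we fix our convention: the level is B3LYP-D3(BJ)/def2-SVP in the gas phase and the energies are given in electronic energy, unless something else is named; a barrier is counted from the reactant at its lowest located minimum.

For the climb, the calculation gives a barrier of 22.0 kcal/mol in electronic energy above the reactant at its lowest located minimum at B3LYP-D3(BJ)/def2-SVP in the gas phase. For the whole step, we write beside it a reaction energy of -37.3 kcal/mol in electronic energy between the separate, relaxed molecules of the two sides at B3LYP-D3(BJ)/def2-SVP in the gas phase.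

Now we go through the others, one name at a time. With the next one we obtain a barrier of 26.5 kcal/mol in electronic energy above the reactant at its lowest located minimum at M06-2X/6-31G(d)//B3LYP-D3(BJ)/def2-SVP in the gas phase. Against our starting number, in electronic energy in the gas phase, the change from B3LYP-D3(BJ)/def2-SVP to M06-2X/6-31G(d)//B3LYP-D3(BJ)/def2-SVP raises the barrier, counted from the reactant at its lowest located minimum, by 4.5 kcal/mol. Its value for the whole step is a reaction energy of -37.4 kcal/mol in electronic energy between the separate, relaxed molecules of the two sides at M06-2X/6-31G(d)//B3LYP-D3(BJ)/def2-SVP in the gas phase.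

Then the remaining one, where the computed result is a barrier of 26.0 kcal/mol in electronic energy above the reactant at its lowest located minimum at ωB97M-V/def2-TZVP//B3LYP-D3(BJ)/def2-SVP in the gas phase. For product against reactant it has a reaction energy of -39.1 kcal/mol in electronic energy between the separate, relaxed molecules of the two sides at ωB97M-V/def2-TZVP//B3LYP-D3(BJ)/def2-SVP in the gas phase. As for the shift, in electronic energy in the gas phase, the change from B3LYP-D3(BJ)/def2-SVP to ωB97M-V/def2-TZVP//B3LYP-D3(BJ)/def2-SVP raises the barrier, counted from the reactant at its lowest located minimum, by 4.0 kcal/mol.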